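Student: When someone quotes "the barrier" of this cycloaddition, which number do they mean?

Tutor: Let us begin with the bonds. Between the furan `N#C[c:8]1[cH:2][cH:5]o[cH:4]1` and the nitroalkene `[CH2:7]=[CH:6][N+](=O)[O-]`, C5-C6 forms and C4-C7 forms. Inside the furan, C5-C2 drops to a single bond, C8-C4 drops to a single bond, and C2-C8 rises to a double bond. In the alkene, C6-C7 drops to a single bond. With labels the whole change is `N#C[c:8]1[cH:2][cH:5]o[cH:4]1.O=[N+]([O-])[CH:6]=[CH2:7]>>N#C[C:8]1=[CH:2][C@H:5]2O[C@@H:4]1[CH2:7][C@H:6]2[N+](=O)[O-]`. At the transition state the reacting atoms form a ring of six atoms, and its shape is endo.

That is one saddle point. How high does it lie, and how does the answer depend on the kind of energy that is quoted? An agreement on terms comes ahead of any number: unless something else is named, an energy here is an electronic energy at ωB97M-V/def2-TZVP on geometries from B3LYP-D3(BJ)/def2-SVP in the gas phase, and a barrier is counted from the separated molecules.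

On those terms the calculation finds a 17.6 kcal/mol barrier in electronic energy above the separated molecules at ωB97M-V/def2-TZVP//B3LYP-D3(BJ)/def2-SVP in the gas phase. This is the bare starting value, and now we walk through the other kinds one by one.

Zero-point energy is the next kind: going from electronic energy to electronic energy with zero-point energy at B3LYP-D3(BJ)/def2-SVP in the gas phase raises the barrier, counted from the separated molecules, by 1.5 kcal/mol. The result is a 19.0 kcal/mol barrier in electronic energy with zero-point energy above the separated molecules at ωB97M-V/def2-TZVP//B3LYP-D3(BJ)/def2-SVP in the gas phase.

Then the enthalpy: going from electronic energy to enthalpy at B3LYP-D3(BJ)/def2-SVP in the gas phase moves the barrier, counted from the separated molecules, by 0.8 kcal/mol, which counts as about the same. Quoted in this kind, the same saddle point has an 18.3 kcal/mol barrier in enthalpy above the separated molecules at ωB97M-V/def2-TZVP//B3LYP-D3(BJ)/def2-SVP in the gas phase.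

The next kind is the one that the student meets in rate expressions. The computed value is a 32.2 kcal/mol barrier in free energy (harmonic, 1 atm) above the separated molecules at ωB97M-V/def2-TZVP//B3LYP-D3(BJ)/def2-SVP in the gas phase. The free energy of activation is the difference in free energy between the transition state and the chosen starting point. In the calculation, going from electronic energy to free energy (harmonic, 1 atm) at B3LYP-D3(BJ)/def2-SVP in the gas phase raises the barrier, counted from the separated molecules, by 14.6 kcal/mol.

Two choices remain within this kind. One is the treatment of the low modes, and with the other treatment we get a 32.6 kcal/mol barrier in free energy (low modes after Grimme, 1 atm) above the separated molecules at ωB97M-V/def2-TZVP//B3LYP-D3(BJ)/def2-SVP in the gas phase. The other choice is the standard state, and changing it in the harmonic treatment yields a 30.3 kcal/mol barrier in free energy (harmonic, 1 M) above the separated molecules at ωB97M-V/def2-TZVP//B3LYP-D3(BJ)/def2-SVP in the gas phase. With both choices changed, the optimised structures give a 30.7 kcal/mol barrier in free energy (low modes after Grimme, 1 M) above the separated molecules at ωB97M-V/def2-TZVP//B3LYP-D3(BJ)/def2-SVP in the gas phase.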